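`C[N:5]1[C:2](=[O:9])[C:7](=O)[CH:3]=[C:4]1c1ccc([N+](=O)[O-])cc1`

The bonds in question are N5-C2 and C2-C7, in the labelled reaction `C[N:5]1[C:2](=[O:9])[C:7](=O)[CH:3]=[C:4]1c1ccc([N+](=O)[O-])cc1>>C/[N:5]=[C:4](\c1ccc([N+](=O)[O-])cc1)[CH:3]=[C:7]=O.[C-:2]#[O+:9]`. As drawn, from left to right, this step is a loss of carbon monoxide from a pyrrole-2,3-dione to an imidoylketene. The reactant is a five-membered ring of N5, C2, C7, C3 and C4. N5 carries a methyl group and is bonded to C2 and C4. C2 is a carbonyl carbon with O9 as its oxygen, and it is bonded to the neighbouring carbonyl carbon C7, whose oxygen bears no label. C3 carries one hydrogen and is joined to C4 by the double bond of the ring. C4 carries a phenyl ring with a nitro group para to the point of attachment. Both N5-C2 and C2-C7 break, and the drawing has no bond that forms between atoms not already bonded. C2 departs with O9 as carbon monoxide. C2-O9, a double bond in the reactant, is a triple bond in that product. The other four ring atoms make up an open chain in the imidoylketene. N5-C4 rises to a double bond, which makes N5 an imine nitrogen. C3-C4 drops to a single bond. C7-C3 rises to a double bond. C7 has two neighbours in the product, C3 and its oxygen, with a double bond to each, and it is the central carbon of the ketene. The zero of every barrier is the reactant at its lowest located minimum; all barriers rest on electronic energies from B3LYP-D3(BJ)/def2-SVP; every structure stays as optimised in the gas phase; a solvent model changes the energy alone. From the gas phase to a conductor-like polarizable continuum model of acetonitrile this step's barrier goes from 44.6 kcal/mol to 50.0 kcal/mol: the change of medium shifts the barrier by +5.4 kcal/mol. Across the 245 steps counted in this class, the median shift of the barrier is +5.1 kcal/mol; eight of ten lie between +4.0 kcal/mol and +6.0 kcal/mol; this step belongs to those counted and lies within that span. As for a further step of this class, the class's rule gives that step's barrier in the conductor-like model of acetonitrile as the one in the gas phase plus 5.1 kcal/mol, plus or minus 1.1 kcal/mol, the span's greatest distance from the median; what the margin covers is the shift's spread among the counted steps, not a model's error. Worked through for this step, 44.6 kcal/mol plus 5.1 kcal/mol equals 49.7 kcal/mol, while the conductor-like model of acetonitrile gives 50.0 kcal/mol, so that 0.3 kcal/mol lies between the two, inside the margin; the barrier in the gas phase, left as it is, lies 5.4 kcal/mol from the value computed in the conductor-like model of acetonitrile.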